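Start with the drawing of the acetoxy member, `CC(=O)O/[CH:9]=[CH:1]/[CH:7]=[CH:8]/C.FC(F)[CH:3]=[O:2]>>CC(=O)O[C@@H:9]1[CH:1]=[CH:7][C@H:8](C)[C@@H:3](C(F)F)[O:2]1`: the acetoxy group sits on C9, a methyl group on C8, and a difluoromethyl group on the aldehyde carbon C3. What must change? C8-C3 and C9-O2 form and a ring of six atoms closes, C3-O2 drops to a single bond, C7-C1 rises to a double bond, and C8-C7 and C1-C9 drop to single bonds. The methoxy member, `C/[CH:8]=[CH:7]/[CH:1]=[CH:9]/OC` with the same aldehyde, differs in the group on C9 alone. That group stands directly on an atom that takes on a new bond.

What should such a swap do to the barrier? The forecaster reasoned that the methoxy oxygen would push its lone pairs into the diene and build negative charge at C8. The forecaster reasoned that the acetoxy oxygen would donate much less because its lone pair would be tied up with the ester carbonyl. The acetoxy diene should then be the weaker nucleophile. The forecaster expected the methoxy member to have the lower barrier, and it guessed a definite figure for the gap.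

Unless something else is named, barriers are counted from the separated molecules and given in electronic energy, in the gas phase, at ωB97M-V/def2-TZVP//B3LYP-D3(BJ)/def2-SVP. Each member's transition state is the exo one; the endo paths are not compared here. As to the order of the two members, the blind forecast that the methoxy member would have the lower barrier holds: the barrier in electronic energy above the separated molecules at ωB97M-V/def2-TZVP//B3LYP-D3(BJ)/def2-SVP in the gas phase for the acetoxy member, 17.2 kcal/mol, is higher than that for the methoxy member, 15.2 kcal/mol. The size of the difference is the second matter: the blind forecast of 3.0 kcal/mol for the gap by which the methoxy member would lie below the other, both barriers taken in electronic energy above the separated molecules at ωB97M-V/def2-TZVP//B3LYP-D3(BJ)/def2-SVP in the gas phase, came out 1.0 kcal/mol too large, which counts as a hit. The barrier in electronic energy above the separated molecules at ωB97M-V/def2-TZVP//B3LYP-D3(BJ)/def2-SVP in the gas phase of the acetoxy member lies 2.0 kcal/mol above that of the methoxy member.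

What does the transition state show at C9, the atom that carries the group? C9-O2 at the transition state of the methoxy member, 2.13 Å, is longer than that bond at the transition state of the acetoxy member, 2.06 Å. The bond at the methyl-bearing end needs its own check: C8-C3 at the transition state of the methoxy member, 2.05 Å, is shorter than that bond at the transition state of the acetoxy member, 2.09 Å. How far have the two bonds come? The bond orders are of Wiberg's kind, in the IAO basis, at B3LYP-D3(BJ)/def2-SVP. The mean share of their change in bond order that the two forming bonds have made at the transition state of the methoxy member, 37%, and that at the transition state of the acetoxy member, 37%, are about the same. Is the progress shared evenly between them? The synchronicity at the transition state of the acetoxy member, 0.81, is larger than that at the transition state of the methoxy member, 0.72. Which of the two has moved on in the methoxy member? C8-C3 is further along than C9-O2 at the transition state of the methoxy member. Where on the path do these saddle points lie? The transition state is early in both members. And where does the step end? The reaction energy in electronic energy between the separate, relaxed molecules of the two sides at ωB97M-V/def2-TZVP//B3LYP-D3(BJ)/def2-SVP in the gas phase for the methoxy member, -36.4 kcal/mol, and that for the acetoxy member, -37.3 kcal/mol, are about the same. What do the barriers look like at the level of the geometries? The barrier in electronic energy above the separated molecules at B3LYP-D3(BJ)/def2-SVP in the gas phase for the acetoxy member, 9.7 kcal/mol, is higher than that for the methoxy member, 8.1 kcal/mol.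

Does the C9-O2 distance at the transition state go along with the barrier?

In this pair the lower barrier in electronic energy above the separated molecules at ωB97M-V/def2-TZVP//B3LYP-D3(BJ)/def2-SVP in the gas phase goes with the longer C9-O2 distance at the transition state.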